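In the diene `C/[CH:1]=[CH:2]/[CH:4]=[CH:6]/Cl` the four reacting carbons form the chain C1, C2, C4, C6. C1 carries a methyl group and C6 carries a chlorine atom. In the aldehyde `CC(C)[CH:3]=[O:5]` the carbonyl carbon C3 bears an isopropyl group and is doubly bonded to O5.

Which bonds must change to reach `CC(C)[C@@H:3]1[O:5][C@@H:1](C)[CH:2]=[CH:4][C@H:6]1Cl`? C6-C3 forms and C1-O5 forms, so a six-membered ring with one oxygen atom closes. C6-C4, C2-C1 and C3-O5 each drop to a single bond. C4-C2 rises to a double bond. In the product the chlorine-bearing carbon stands next to the isopropyl-bearing carbon, and the methyl-bearing carbon is joined to the oxygen atom.

What does the saddle point look like? The reacting atoms form a ring of six atoms there, in the exo arrangement. It and the minima on both sides were optimised at B3LYP-D3(BJ)/def2-SVP in the gas phase. The other levels are single points on those geometries.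

How is the energy scale fixed? Here barriers are counted from the separated molecules; unless something else is named they are given in electronic energy, in the gas phase, at B3LYP-D3(BJ)/def2-SVP.

How much does the number for the barrier depend on the level that is named with it? Two other levels are at hand, and each is taken in turn, starting from the geometry's own.

What does the change to the plain level with the Pople-type basis set do? For this saddle point, in electronic energy in the gas phase, the change from B3LYP-D3(BJ)/def2-SVP to B3LYP/6-31G(d)//B3LYP-D3(BJ)/def2-SVP raises the barrier, counted from the separated molecules, by 9.9 kcal/mol.

And the change to the range-separated level? Here, in electronic energy in the gas phase, the change from B3LYP-D3(BJ)/def2-SVP to ωB97X-D/def2-SVP//B3LYP-D3(BJ)/def2-SVP raises the barrier, counted from the separated molecules, by 3.9 kcal/mol.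

Which barriers stand behind these shifts? With the saddle point and the minima on both sides kept as optimised at B3LYP-D3(BJ)/def2-SVP, the barrier in electronic energy above the separated molecules in the gas phase comes to 19.1 kcal/mol at B3LYP-D3(BJ)/def2-SVP, 29.0 kcal/mol at B3LYP/6-31G(d) and 23.0 kcal/mol at ωB97X-D/def2-SVP.

What of the energy of the ring closure as a whole? At the geometry's own level the calculation finds a -26.3 kcal/mol reaction energy in electronic energy between the separate, relaxed molecules of the two sides at B3LYP-D3(BJ)/def2-SVP in the gas phase. The second level yields a -16.9 kcal/mol reaction energy in electronic energy between the separate, relaxed molecules of the two sides at B3LYP/6-31G(d)//B3LYP-D3(BJ)/def2-SVP in the gas phase. The third level comes to a -31.4 kcal/mol reaction energy in electronic energy between the separate, relaxed molecules of the two sides at ωB97X-D/def2-SVP//B3LYP-D3(BJ)/def2-SVP in the gas phase.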